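`Clc1ccc([CH:3]=[N+:7]=[N-:6])cc1.C[C:4]#[C:5]Br`

Student: If a paper quotes one barrier for this cycloaddition, how far does that number depend on the level at which it was obtained?

Tutor: Begin with the atoms where the bonds change. At the saddle point the reacting atoms C3, C4, C5, N6 and N7 form a ring of five atoms. Three of them come from `Clc1ccc([CH:3]=[N+:7]=[N-:6])cc1`, where C3 carries the chlorophenyl group and a hydrogen, N7 bears the formal positive charge and the terminal N6 the negative one. The other two come from `C[C:4]#[C:5]Br`, where C4 holds the methyl group and C5 the bromine. Two bonds form: C3-C4 is a new bond between the carbon end of the diazo unit and the methyl-bearing carbon, and N6-C5 is a new bond between the terminal nitrogen and the bromine-bearing carbon. Inside the alkyne, C4-C5 drops to a double bond, and C3-N7 drops to a single bond. What results is `C[C:4]1=[C:5](Br)[N:6]=[N:7][C@H:3]1c1ccc(Cl)cc1`, a five-membered ring as drawn, with neither formal charge left.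

The saddle point and the minima on both sides were optimised at B3LYP-D3(BJ)/def2-SVP, and each other level is a single point on those geometries. Before any energy, the convention: barriers are counted from the separated molecules; unless something else is named they are given in electronic energy, in the gas phase, at B3LYP-D3(BJ)/def2-SVP. How high is the climb at the geometry's own level, and what is set free? The optimised structures yield a barrier of 14.1 kcal/mol in electronic energy above the separated molecules at B3LYP-D3(BJ)/def2-SVP in the gas phase. Across the whole step the same treatment finds a reaction energy of -52.5 kcal/mol in electronic energy between the separate, relaxed molecules of the two sides at B3LYP-D3(BJ)/def2-SVP in the gas phase.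

Now your question: what do the other levels make of the same saddle point? Take the ones with the Pople basis set, one after another. With the dispersion term kept, the single points give a barrier of 11.9 kcal/mol in electronic energy above the separated molecules at B3LYP-D3(BJ)/6-31G(d)//B3LYP-D3(BJ)/def2-SVP in the gas phase. Against the geometry's own level, going from B3LYP-D3(BJ)/def2-SVP to B3LYP-D3(BJ)/6-31G(d)//B3LYP-D3(BJ)/def2-SVP, in electronic energy in the gas phase, lowers the barrier, counted from the separated molecules, by 2.2 kcal/mol. Next in the list stands a barrier of 20.3 kcal/mol in electronic energy above the separated molecules at B3LYP/6-31G(d)//B3LYP-D3(BJ)/def2-SVP in the gas phase. As a shift, going from B3LYP-D3(BJ)/def2-SVP to B3LYP/6-31G(d)//B3LYP-D3(BJ)/def2-SVP, in electronic energy in the gas phase, raises the barrier, counted from the separated molecules, by 6.2 kcal/mol. The third of this group comes out as a barrier of 16.2 kcal/mol in electronic energy above the separated molecules at M06-2X/6-31G(d)//B3LYP-D3(BJ)/def2-SVP in the gas phase. Here going from B3LYP-D3(BJ)/def2-SVP to M06-2X/6-31G(d)//B3LYP-D3(BJ)/def2-SVP, in electronic energy in the gas phase, raises the barrier, counted from the separated molecules, by 2.1 kcal/mol.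

Two levels remain. For the triple-zeta one, going from B3LYP-D3(BJ)/def2-SVP to M06-2X/def2-TZVP//B3LYP-D3(BJ)/def2-SVP, in electronic energy in the gas phase, raises the barrier, counted from the separated molecules, by 5.6 kcal/mol. For the range-separated one, going from B3LYP-D3(BJ)/def2-SVP to ωB97X-D/def2-SVP//B3LYP-D3(BJ)/def2-SVP, in electronic energy in the gas phase, raises the barrier, counted from the separated molecules, by 3.6 kcal/mol.

And the energy of the whole step, how does it read elsewhere? One example is a reaction energy of -50.4 kcal/mol in electronic energy between the separate, relaxed molecules of the two sides at M06-2X/def2-TZVP//B3LYP-D3(BJ)/def2-SVP in the gas phase.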